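The ring of six reacting atoms at the saddle point of `[O:5]=[CH2:7].C[CH:4]([OH:8])[CH2:3]N>>C[CH:4]=[O:8].N[CH2:3][CH2:7][OH:5]` runs from C3 through C4, O8, H8 and O5 to C7, and C7 closes it on C3. In the amino alcohol `C[CH:4]([OH:8])[CH2:3]N`, C4 carries the methyl group and the hydroxyl group, and C3 carries the amino group. In the aldehyde `[CH2:7]=[O:5]`, C7 and O5 are joined by a double bond. Two bonds form in this step and two break. C7-C3 forms between the aldehyde carbon and the carbon that bears the amino group. O5-H8 forms on the carbonyl oxygen, with the hydrogen that the hydroxyl group held. C3-C4 breaks, and H8-O8 breaks. C4-O8 rises to a double bond, and C7-O5 drops to a single bond. The nitrogen and the methyl group keep their bonds. C3, with its amino group, changes partner from C4 to C7, and the two products are `CC=O` and `NCCO`.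

The drawn structures name these bonds and give no energy. How high does this saddle point lie above the separated molecules? How far does that number differ from one level of theory to another, and in which direction?

The saddle point and the minima on both sides were optimised at B3LYP-D3(BJ)/def2-SVP, and every other level named below is a single point on those geometries. Throughout, energies are given in electronic energy at B3LYP-D3(BJ)/def2-SVP in the gas phase, unless something else is named, and a barrier is counted from the separated molecules. The shifts come first, each counted from the level of the geometry. For B3LYP/def2-SVP, the calculation separates out one term: at B3LYP-D3(BJ)/def2-SVP, in electronic energy, the D3(BJ) dispersion term lowers the barrier, counted from the separated molecules, by 5.8 kcal/mol. Two further single points complete the series. In the calculation, going from B3LYP-D3(BJ)/def2-SVP to M06-2X/def2-TZVP//B3LYP-D3(BJ)/def2-SVP, in electronic energy in the gas phase, raises the barrier, counted from the separated molecules, by 9.1 kcal/mol. For the last of them, going from B3LYP-D3(BJ)/def2-SVP to ωB97M-V/def2-TZVP//B3LYP-D3(BJ)/def2-SVP, in electronic energy in the gas phase, raises the barrier, counted from the separated molecules, by 11.9 kcal/mol.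

With the shifts stated, the barriers themselves remain for this one saddle point. As computed, keeping the structures of the saddle point and of the minima on both sides as B3LYP-D3(BJ)/def2-SVP gave them, the barrier in electronic energy above the separated molecules in the gas phase is 52.9 kcal/mol at B3LYP-D3(BJ)/def2-SVP, 58.7 kcal/mol at B3LYP/def2-SVP, 62.1 kcal/mol at M06-2X/def2-TZVP and 64.8 kcal/mol at ωB97M-V/def2-TZVP.

A second question concerns the two sides of the reaction, `C=O` with `CC(O)CN` against `CC=O` with `NCCO`: how does the energy between them stand at each of these levels? The calculation assigns the step a -4.9 kcal/mol reaction energy in electronic energy between the separate, relaxed molecules of the two sides at B3LYP-D3(BJ)/def2-SVP in the gas phase. Beside it stands a -5.8 kcal/mol reaction energy in electronic energy between the separate, relaxed molecules of the two sides at B3LYP/def2-SVP//B3LYP-D3(BJ)/def2-SVP in the gas phase. The two remaining single points give a -4.9 kcal/mol reaction energy in electronic energy between the separate, relaxed molecules of the two sides at M06-2X/def2-TZVP//B3LYP-D3(BJ)/def2-SVP in the gas phase and a -4.8 kcal/mol reaction energy in electronic energy between the separate, relaxed molecules of the two sides at ωB97M-V/def2-TZVP//B3LYP-D3(BJ)/def2-SVP in the gas phase.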